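`CC/[CH:6]=[N+:2](/C)[O-:8].FC(F)(F)[C:4]#[CH:7]>>CC[C@@H:6]1[N:2](C)[O:8][C:4](C(F)(F)F)=[CH:7]1`

`C=C/[CH:6]=[N+:2](/C)[O-:8].FC(F)(F)[C:4]#[CH:7]>>C=C[C@H:6]1[N:2](C)[O:8][C:4](C(F)(F)F)=[CH:7]1`

As drawn, from left to right, either reaction is a 1,3-dipolar cycloaddition of a nitrone to an alkyne.

Both reactions use one alkyne and one reacting core. The alkyne is trifluoropropyne: C7 is its terminal carbon and carries a hydrogen, and C4 carries the trifluoromethyl group. The nitrone has a carbon-nitrogen double bond, C6-N2, with a hydrogen on C6, and N2 carries a positive charge, a methyl group and the negatively charged O8. In both reactions two new bonds form: C6-C7 joins the nitrone carbon to the terminal alkyne carbon, and O8-C4 joins the nitrone oxygen to the carbon bearing the trifluoromethyl group. C6-N2 drops to a single bond, and C7-C4 ends as a double bond where the alkyne had a triple bond. The charges on N2 and O8 are gone from the drawn products. One group changes: the substituent on C6, an ethyl group in the ethyl member and a vinyl group in the vinyl member. It sits directly on an atom that gains a bond, and its own carbons take no part in the bond changes as drawn. Each product is a five-membered ring of C6, N2, O8, C4 and C7, with that group still on C6.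

One set of geometries, from B3LYP-D3(BJ)/def2-SVP, serves both kinds of energy, and the harmonic frequencies come from there too; the two barriers have one kind of zero: the separated molecules; the level B3LYP-D3(BJ)/def2-SVP and the gas phase hold for every barrier here; at 1.0 kcal/mol or less a gap counts as too close to call; 298.15 K and 1 atm, ideal gas, are the conditions of the free energies; from two separated molecules a barrier in free energy also counts the free motion that is lost when the two move as one at the saddle point, which the electronic energy leaves out.

The ethyl member's barrier stands at 4.8 kcal/mol and the vinyl member's at 6.8 kcal/mol in electronic energy: the ethyl member has the lower one, by 2.0 kcal/mol.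

The barriers in free energy are 17.4 kcal/mol for the ethyl member and 19.7 kcal/mol for the vinyl member; between the two lies a gap of 2.3 kcal/mol, the ethyl member being the lower.

Between electronic energy and free energy the two barriers move by +12.6 kcal/mol (the ethyl member) and +12.9 kcal/mol (the vinyl member); with its sign, as the vinyl member's barrier less the ethyl member's, the gap reads +2.0 kcal/mol and then +2.3 kcal/mol: a move of 0.3 kcal/mol.

Across 264 counted pairs of 272 reactions in this class, the median size of a barrier's move is 13.4 kcal/mol, that of a gap's move 0.5 kcal/mol; 0.9 kcal/mol or less holds for eight of ten gaps; 181 of the pairs have a gap that is called in electronic energy: in free energy the order is kept in 162 of these, turned round in none and too close to call in 19; this pair is among those counted.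

Should a further pair of this class come up, the gap in electronic energy carries over to free energy as it is, within 0.9 kcal/mol in eight cases of ten; a single barrier is another matter: its median move, 13.4 kcal/mol, is at least twice the gap's, 0.5 kcal/mol; how true the harmonic treatment is lies outside these numbers.

This pair's gap moves by 0.3 kcal/mol, within the 0.9 kcal/mol that eight of ten keep; the pair's order holds: the ethyl member has the lower barrier in electronic energy and in free energy.

How often such an estimate holds was counted on some computed cases of the class; for further cases it may hold less often.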